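Look first at what sits on the reacting atoms. You have `CC[N:8]=[N+:7]=[N-:6]`, an azide: N8 carries an ethyl group, N7 stands in the middle of the chain, and N6 is the free end. Its partner is `CCOC(=O)C[C:9]#[CH:2]`, a terminal alkyne: C2 carries a hydrogen, and C9 carries a methylene group that leads on to the ester group.

What can these two molecules do? Each end of the azide chain can bond to one carbon of the triple bond. That closes a ring of five atoms, and two bonds form in either case. The ends can be paired in two ways, and this is the whole fork.

Take the substituted carbon at substituted nitrogen path first: `CC[N:8]=[N+:7]=[N-:6].CCOC(=O)C[C:9]#[CH:2]>>CCOC(=O)C[c:9]1[n:8](CC)[n:7][n:6][cH:2]1`. Here N8-C9 forms, N6-C2 forms, and the product is `CCOC(=O)Cc1cnnn1CC`. In that ring the ethyl group and the methylene group stand on neighbouring atoms. Now turn the alkyne round for the substituted carbon at terminal nitrogen path: `CC[N:8]=[N+:7]=[N-:6].CCOC(=O)C[C:9]#[CH:2]>>CCOC(=O)C[c:9]1[n:6][n:7][n:8](CC)[cH:2]1`. This time N8-C2 forms, N6-C9 forms, and the product is `CCOC(=O)C[c:9]1[cH:2][n:8](CC)[n:7][n:6]1`. In that ring C2 lies between N8 and C9, and the two groups are kept apart.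

Which way should the pair line up? The forecaster reasoned that the ester group would act only weakly on the triple bond because a methylene would separate them. It reasoned that the two ends of each partner would be nearly balanced. It mistook N6 for the more nucleophilic end, which in an azide is the substituted nitrogen, here N8, and thought that N6 would prefer C2. Against this, the forecaster argued that the ethyl group and the methylene group would approach one another directly as N8-C9 forms. That approach should raise the barrier on this path. The forecaster judged that this penalty would outweigh the supposed electronic preference. The forecaster expected that the substituted carbon at terminal nitrogen path would have the lower barrier and that it would lie slightly below the other.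

The level here is ωB97M-V/def2-TZVP//B3LYP-D3(BJ)/def2-SVP in the gas phase and the kind of energy electronic energy, save where another is named; a barrier is measured from the separated molecules. The blind forecast that the substituted carbon at terminal nitrogen path would have the lower barrier does not hold: the barrier in electronic energy above the separated molecules at ωB97M-V/def2-TZVP//B3LYP-D3(BJ)/def2-SVP in the gas phase on the substituted carbon at substituted nitrogen path, 17.0 kcal/mol, is lower than that on the substituted carbon at terminal nitrogen path, 19.2 kcal/mol. On the size of the gap, the blind forecast of 1.2 kcal/mol for the gap by which the substituted carbon at terminal nitrogen path would lie below the other, both barriers taken in electronic energy above the separated molecules at ωB97M-V/def2-TZVP//B3LYP-D3(BJ)/def2-SVP in the gas phase, came out 3.4 kcal/mol too large.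

What, then, does the calculation make of the pair? The substituted carbon at substituted nitrogen path is favoured over the substituted carbon at terminal nitrogen path, of the paths computed, and the barrier in electronic energy above the separated molecules at ωB97M-V/def2-TZVP//B3LYP-D3(BJ)/def2-SVP in the gas phase of the substituted carbon at substituted nitrogen path lies 2.2 kcal/mol below that of the substituted carbon at terminal nitrogen path.

Now go to the transition states themselves and ask what they look like. By bond order is meant the Wiberg bond order in the IAO basis, by charge the IAO charge, at B3LYP-D3(BJ)/def2-SVP. Where on the way to the ring does each path stand at that point? The transition state is early in both paths. And how do the two new bonds of each path compare with one another? At the transition state of the substituted carbon at substituted nitrogen path, N6-C2 and N8-C9 are about equally far along, and N8-C2 and N6-C9 are about equally far along at the transition state of the substituted carbon at terminal nitrogen path. Set the two paths side by side and you find that the two paths are about the same in the mean share of their change in bond order that the two forming bonds have made, the charge on N6 and the synchronicity, all at the transition state.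

What else can you read at that point? Look at N8 and the two alkyne carbons, the atoms that the two paths pair differently. The substituted carbon at substituted nitrogen path shows -0.22 e on N8 at the transition state of the substituted carbon at substituted nitrogen path, 0.00 e on C9 and -0.22 e on C2. The substituted carbon at terminal nitrogen path shows -0.20 e on N8 at the transition state of the substituted carbon at terminal nitrogen path, -0.20 e on C2 and -0.04 e on C9.

And what about the two rings once they are closed? For the two products, the reaction energy in electronic energy between the separate, relaxed molecules of the two sides at ωB97M-V/def2-TZVP//B3LYP-D3(BJ)/def2-SVP in the gas phase on the substituted carbon at terminal nitrogen path, -78.3 kcal/mol, and that on the substituted carbon at substituted nitrogen path, -77.7 kcal/mol, are about the same.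

One last question for you: what do the two barriers look like at the level that gave the geometries? The barrier in electronic energy above the separated molecules at B3LYP-D3(BJ)/def2-SVP in the gas phase on the substituted carbon at terminal nitrogen path, 13.9 kcal/mol, is higher than that on the substituted carbon at substituted nitrogen path, 10.3 kcal/mol.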